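Student: In this allyl vinyl ether, how does the rearrangement run from start to finish, and where on the way does the top of the barrier lie?

Tutor: Begin with what the drawing shows. The reactant is `CC(C)(C)O/[CH:8]=[CH:4]\[CH2:2][O:6][CH:9]=[CH2:1]`. C1 is a terminal methylene carbon, double-bonded to C9, and C9 is joined to the ether oxygen O6. O6 is joined to the methylene carbon C2, C2 to C4, and C4 is double-bonded to C8. C8 carries a tert-butoxy group, and that is the only substituent on the six reacting atoms apart from hydrogen. The product is `CC(C)(C)O[C@@H:8]([CH2:1][CH:9]=[O:6])[CH:4]=[CH2:2]`. Comparing the two drawings, C1-C8 forms and O6-C2 breaks. C9-O6 rises to a double bond, and so an aldehyde appears. C2-C4 rises to a double bond, which gives a terminal vinyl group. C1-C9 drops to a single bond, and C4-C8 drops to a single bond. C8 ends up as a stereocentre that still bears the tert-butoxy group. At the transition state the reacting atoms form a ring of six atoms, and its shape is a chair.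

What would one expect from the structures alone? A forecaster who saw no numbers reasoned that a six-membered pericyclic chair should give a single saddle with no intermediate. The forecaster argued that the alkoxy group on C8 would stabilise positive character there as the carbon-oxygen bond stretches, and that this should bring the barrier below that of the unsubstituted parent. It reasoned that the carbon-oxygen cleavage would run ahead of the carbon-carbon bond formation, since the breaking bond was thought to be polarised. The forecaster pictured the oxygen side leaving as a partial enolate, and it thought the substituent on C8 would reinforce that sequence. The forecaster concluded that the saddle should come before the midpoint of the bond changes.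

Now walk the path. Two conventions are needed: by bond order is meant the Wiberg bond order in the IAO basis, by charge the IAO charge, and what follows is electronic energy at B3LYP-D3(BJ)/def2-SVP in the gas phase wherever nothing else is named, with each barrier counted from the minimum at the reactant end of the path.

Look at the two ends of the chain, C1 and C8, and at the ether link at the start of the stretch: 2% into the stretch of the path in which the bonds change, the electronic energy at B3LYP-D3(BJ)/def2-SVP in the gas phase stands at 12.2 kcal/mol above the minimum at the reactant end of the path; C1-C8 is 2.80 Å long (bond order 0.03), O6-C2 is 1.53 Å long (0.84).

The next thing to ask is where the top lies. The transition state lies at 40% of the stretch of the path in which the bonds change. The climb comes out as a 26.5 kcal/mol barrier in electronic energy above the minimum at the reactant end of the path at B3LYP-D3(BJ)/def2-SVP in the gas phase. On the same geometries, the second method yields a 31.9 kcal/mol barrier in electronic energy above the minimum at the reactant end of the path at ωB97M-V/def2-TZVP//B3LYP-D3(BJ)/def2-SVP in the gas phase. On the height, the blind forecast of 26.0 kcal/mol for the barrier in electronic energy above the minimum at the reactant end of the path at B3LYP-D3(BJ)/def2-SVP in the gas phase came out 0.5 kcal/mol too low, which counts as a hit. Regarding the place of the saddle, the blind forecast that the transition state would be early does not hold: judged by how far the bond changes have come, the transition state is central.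

Past the top, watch the same two distances again, on the product side: 74% into the stretch of the path in which the bonds change, the electronic energy at B3LYP-D3(BJ)/def2-SVP in the gas phase stands at 16.2 kcal/mol above the minimum at the reactant end of the path; C1-C8 is 2.02 Å long (bond order 0.65), O6-C2 is 2.41 Å long (0.08).

Do the two bonds change together or one after the other? O6-C2 reaches half of its change at 31% of the stretch of the path in which the bonds change, whereas C1-C8 reaches half of its change at 60% of that stretch. As to the sequence, the blind forecast that O6-C2 would change before C1-C8 along the path holds: along the path C1-C8 lags behind O6-C2.

That leaves the overall form of the path. The forecast that the path would run in one stage holds: the path has a single stage.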